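`CN(C)C(=O)[CH-:5][S@+:2](C)[CH2:7][CH:4]=[CH2:8]>>CN(C)C(=O)[C@H:5]([CH2:8][CH:4]=[CH2:7])[S:2]C`

`C[S@@+:2]([CH2:7][CH:4]=[CH2:8])[CH-:5]c1cc(F)cc(F)c1>>C[S:2][C@@H:5](c1cc(F)cc(F)c1)[CH2:8][CH:4]=[CH2:7]`

The two reactions shown share their class: either one, taken from left to right as drawn, is a [2,3]-sigmatropic rearrangement of an allylic sulfonium or ammonium ylide.

Same core in the dimethylcarbamoyl member and the 3,5-difluorophenyl member: on the left-hand side stands a sulfur, S2, with a positive formal charge, carrying a methyl group, an allyl chain and C5, a carbon with one hydrogen and a negative formal charge. The allyl chain runs from S2 through C7 and C4 to C8, with its double bond between C4 and C8. On the right-hand side stands a neutral thioether: S2 carries the methyl group and C5, and C5 carries an allyl chain attached through C8. Both formal charges are gone. The right-hand side has C8-C5 as a new bond, and C7-S2 is lost. C4-C7 rises to a double bond, and C8-C4 drops to a single bond, which leaves C7 as the terminal alkene carbon. The one changed group is the substituent on C5: a dimethylcarbamoyl group in the dimethylcarbamoyl member, attached through its carbonyl carbon, and a 3,5-difluorophenyl ring in the 3,5-difluorophenyl member, attached through a ring carbon. On each side this group sits directly on C5, an atom whose bonds change; on the left-hand side C5 is bonded to S2, and on the right-hand side to S2 and C8.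

Lower means more negative or less positive, and a lower member is named only where the two differ by more than 1.0 kcal/mol; the reaction energies compared are electronic ones, for the gas phase; structures are not part of the comparison: reactants and products are those optimised at B3LYP-D3(BJ)/def2-SVP for both levels; either member's reaction energy is a difference between the reactant and the product, each at its lowest located minimum: right-hand side less left-hand side.

The dimethylcarbamoyl member has a reaction energy of -39.0 kcal/mol at B3LYP-D3(BJ)/def2-SVP, the 3,5-difluorophenyl member one of -46.6 kcal/mol; the two differ by 7.6 kcal/mol, with the 3,5-difluorophenyl member the lower.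

Taken at ωB97M-V/def2-TZVP, the reaction energy is -36.7 kcal/mol in the dimethylcarbamoyl member's case and -48.5 kcal/mol in the 3,5-difluorophenyl member's; the difference comes to 11.8 kcal/mol, and the lower value belongs to the 3,5-difluorophenyl member.

On paper, the 3,5-difluorophenyl member's reaction forwards and the dimethylcarbamoyl member's backwards add up to an exchange, whose energy is the 3,5-difluorophenyl member's reaction energy less the dimethylcarbamoyl member's.

As the level changes, the dimethylcarbamoyl member's reaction energy shifts by +2.3 kcal/mol, the 3,5-difluorophenyl member's by -1.9 kcal/mol; the difference was -7.6 kcal/mol and becomes -11.8 kcal/mol: a change of 4.2 kcal/mol.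

In this class, where 32 pairs of 41 reactions are counted, signs aside, the median is 1.3 kcal/mol for a reaction energy's shift and 0.5 kcal/mol for a difference's change, and 2.0 kcal/mol bounds the change in eight pairs out of ten; for the 12 pairs that can be ranked at B3LYP-D3(BJ)/def2-SVP, the ranking at ωB97M-V/def2-TZVP is the same in 11, reversed in none and too close to call in 1; the pairs counted for the class include this pair.

Looking ahead to the next pair of this class, take the difference as it stands at B3LYP-D3(BJ)/def2-SVP and use that value at ωB97M-V/def2-TZVP: eight pairs out of ten stay within 2.0 kcal/mol; of the 12 ranked pairs the ranking survives in 11; single reaction energies are shifted at least twice as much, 1.3 kcal/mol against 0.5 kcal/mol in the median; the accuracy of either level is not what these counts test.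

This pair: a change of 4.2 kcal/mol in the difference, outside the 2.0 kcal/mol that covers eight pairs in ten; and the 3,5-difluorophenyl member keeps the lower reaction energy from B3LYP-D3(BJ)/def2-SVP to ωB97M-V/def2-TZVP.

How often such an estimate holds was counted on some computed cases of the class; for further cases it may hold less often.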